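The bonds to be made and broken stand in the labelled reaction `COc1ccc(N2[CH2:6][CH:5]=[CH:4][CH2:1]2)cc1>>COc1ccc(-n2[cH:6][cH:5][cH:4][cH:1]2)cc1.[H][H]`: H6-C6 and C1-H1 break, and H6-H1 forms. The step drawn here, read from left to right, is a loss of dihydrogen from a five-membered ring (a 1,4-elimination across the ring). The reactant is a five-membered ring of one nitrogen and four carbons, and its nitrogen bears a para-methoxyphenyl group. The two ring carbons bonded to the nitrogen, C6 and C1, are methylene carbons, each carrying two hydrogens. One hydrogen of each pair is a reacting atom: H6 on C6 and H1 on C1. C6 is bonded to C5 and C1 to C4, while C5 and C4 share the one carbon-carbon double bond of the ring and carry one hydrogen each. H6 and H1 depart as one molecule of dihydrogen. The other product is a pyrrole with the para-methoxyphenyl group on its nitrogen: C6-C5 rises to a double bond, C4-C1 rises to a double bond, C5-C4 drops to a single bond, and C6 and C1 each bear one hydrogen. Both barriers are electronic energies in the gas phase, counted from the reactant at its lowest located minimum, on geometries from B3LYP-D3(BJ)/def2-SVP. -1.5 kcal/mol: by so much this step's barrier moves from M06-2X/def2-TZVP, 54.6 kcal/mol, to ωB97M-V/def2-TZVP, 53.1 kcal/mol. In its class the 266 steps computed alike have a median move of -1.1 kcal/mol; eight of ten of those steps lie between -1.7 kcal/mol and -0.9 kcal/mol: this step lies inside that span. On a next step computed alike the M06-2X/def2-TZVP barrier and the class's median together estimate the barrier that ωB97M-V/def2-TZVP would give, allowance 0.6 kcal/mol: no fewer than eight of ten counted steps lay within the allowance. Left as it stands, this step's 54.6 kcal/mol at M06-2X/def2-TZVP lies 1.5 kcal/mol from its barrier at ωB97M-V/def2-TZVP; the sum with the median is 53.5 kcal/mol, 0.4 kcal/mol the distance left: within the allowance. This step is one of the 266 steps counted.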